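`C[C:3](=O)[C@:1]1(C)[CH:4]=[CH:6][C:9](c2ccccn2)=[CH:2]1`

C3-C4 is the bond that forms, and C3-C1 is the bond that breaks. Find their atoms in the reaction as drawn: `C[C:3](=O)[C@:1]1(C)[CH:4]=[CH:6][C:9](c2ccccn2)=[CH:2]1>>C[C:3](=O)[C@H:4]1[C:1](C)=[CH:2][C:9](c2ccccn2)=[CH:6]1`. As drawn, from left to right, this step is a [1,5]-sigmatropic shift of an acyl group around a cyclopentadiene ring.

What are you looking at on the left? The reactant is a cyclopentadiene, a ring of five carbons that runs C1, C4, C6, C9, C2 and back to C1. C1 is the one saturated ring carbon, and it is quaternary: its ring neighbours are C4 and C2, and it carries a methyl group and an acetyl group, whose carbonyl carbon is C3. The two ring double bonds are C4-C6 and C9-C2. C4, C6 and C2 each bear one hydrogen. C9 carries a pyridyl group, attached through the ring carbon beside the pyridine nitrogen.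

Where does the acetyl group end up? C3-C1 breaks and C3-C4 forms, so the carbonyl carbon passes from C1 to its ring neighbour C4. And the ring's double bonds? C4-C6 drops to a single bond, and so does C9-C2. C1-C2 rises to a double bond, and so does C6-C9. The pyridyl group stays on C9, and the carbon-oxygen double bond of the acetyl group stays as drawn.

What is new in the product? The saturated ring carbon is now C4, bearing the acetyl group and its hydrogen, while C1 is a double-bonded ring carbon that bears the methyl group. The drawing marks C1 as a stereocentre in the reactant, and in the product that mark stands on C4.

On geometries from B3LYP-D3(BJ)/def2-SVP throughout: electronic energies in the gas phase, with barriers from the reactant at its lowest located minimum. The barrier of this step: 26.9 kcal/mol at B3LYP-D3(BJ)/def2-SVP; 27.1 kcal/mol at B3LYP-D3(BJ)/def2-TZVP; the move, +0.2 kcal/mol. Of its class 136 steps are computed alike: for them that move has a median of +0.3 kcal/mol, and eight of ten lie between -0.4 kcal/mol and +0.8 kcal/mol: this step lies inside that span. Between B3LYP-D3(BJ)/def2-SVP and B3LYP-D3(BJ)/def2-TZVP the class's median move is small, +0.3 kcal/mol: on a next step of this class computed alike it is the allowance that counts: 0.7 kcal/mol around the barrier at B3LYP-D3(BJ)/def2-SVP with the median added, as in eight of ten or more of these steps. On this step itself 26.9 kcal/mol with the median added gives 27.2 kcal/mol, 0.1 kcal/mol from the 27.1 kcal/mol at B3LYP-D3(BJ)/def2-TZVP: within that allowance; without the median added the miss is 0.2 kcal/mol; this step is one of the 136 steps counted.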